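`[H]/N=[C:1]1/C(C)[CH:8]=[CH:6][C:2]1=O`

Four atoms carry every change in this step: C1, C2, C6 and C8, and at the saddle point they form a ring of four atoms. The starting molecule is `[H]/N=[C:1]1/C(C)[CH:8]=[CH:6][C:2]1=O`, a five-membered carbon ring in which the imine carbon C1 stands next to the carbonyl carbon C2, and C2 is joined to the double bond between C6 and C8.

What has to happen to reach `[H]/N=[C:1]1/C(C)[CH:8]1[CH:6]=[C:2]=O`? C2-C1 breaks, and this opens the five-membered ring. C1-C8 forms, and this closes a three-membered ring made of C1, C8 and the carbon that bears the methyl group. C6-C8 drops to a single bond, and C2-C6 rises to a double bond. C2 keeps its oxygen, so the product carries a ketene group on the new small ring. The imine at C1 and the methyl group are drawn alike on both sides.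

Where do the geometries come from? The saddle point and the minima on both sides of it were optimised at B3LYP-D3(BJ)/def2-SVP in the gas phase, and every other level is a single point on those structures. As for the convention, barriers are counted from the minimum at the reactant end of the path; unless something else is named they are given in electronic energy, in the gas phase, at B3LYP-D3(BJ)/def2-SVP.

How high is the climb at the geometry's own level, and what does each of the other levels make of it? The calculation finds that with the saddle point and the minima on both sides kept as optimised at B3LYP-D3(BJ)/def2-SVP, the barrier in electronic energy above the minimum at the reactant end of the path in the gas phase comes to 84.5 kcal/mol at B3LYP-D3(BJ)/def2-SVP, 84.2 kcal/mol at B3LYP/def2-SVP, 84.8 kcal/mol at M06-2X/def2-TZVP and 87.0 kcal/mol at ωB97M-V/def2-TZVP.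

Where does the step end in energy? At the geometry's own level the calculation gives a reaction energy in electronic energy between the minima at the two ends of the path at B3LYP-D3(BJ)/def2-SVP in the gas phase that comes to 44.4 kcal/mol. On removing the dispersion term it gives a reaction energy in electronic energy between the minima at the two ends of the path at B3LYP/def2-SVP//B3LYP-D3(BJ)/def2-SVP in the gas phase that comes to 43.3 kcal/mol. Next comes a reaction energy in electronic energy between the minima at the two ends of the path at M06-2X/def2-TZVP//B3LYP-D3(BJ)/def2-SVP in the gas phase that comes to 40.3 kcal/mol. The remaining level yields a reaction energy in electronic energy between the minima at the two ends of the path at ωB97M-V/def2-TZVP//B3LYP-D3(BJ)/def2-SVP in the gas phase that comes to 43.5 kcal/mol.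

How does the barrier move against the geometry's own level? As for the dispersion term, at B3LYP-D3(BJ)/def2-SVP, in electronic energy, the D3(BJ) dispersion term moves the barrier, counted from the minimum at the reactant end of the path, by 0.4 kcal/mol, which counts as about the same. For the next level in the row, in electronic energy in the gas phase, the change from B3LYP-D3(BJ)/def2-SVP to M06-2X/def2-TZVP//B3LYP-D3(BJ)/def2-SVP moves the barrier, counted from the minimum at the reactant end of the path, by 0.2 kcal/mol, which counts as about the same. And for the remaining one, in electronic energy in the gas phase, the change from B3LYP-D3(BJ)/def2-SVP to ωB97M-V/def2-TZVP//B3LYP-D3(BJ)/def2-SVP raises the barrier, counted from the minimum at the reactant end of the path, by 2.4 kcal/mol.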